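Read the groups off the structures before anything else: `CO[c:1]1[cH:6][cH:4]c(=O)o[cH:2]1.C[C:7]#[C:3]C=O>>CO[C:1]1=[CH:6][C@@H:4]2C(=O)O[C@H:2]1[C:7](C)=[C:3]2C=O`. What sits where? In the ring of the first reactant a methoxy group stands on C1, and C1 is bonded to the reacting atom C2. C2 also carries the ring oxygen. The other reacting ring atom, C4, is bonded to C6 and to the carbonyl carbon of the ring. On the alkyne, C7 bears a methyl group and C3 bears a formyl group.

Two bonds form, C4-C3 and C2-C7. C4-C6 and C1-C2 drop to a single bond, and C6-C1 rises to a double bond. C3-C7 is triple in the alkyne and double in the product.

As drawn, from left to right, this step is a Diels-Alder reaction of a 2-pyrone with an alkyne.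

The drawing can take us no further. How high is the saddle point between these two ends? And does that question have one answer or several? A careful reader first asks what is being counted, and from where. Here barriers are counted from the separated molecules; unless something else is named they are given in electronic energy, in the gas phase, at ωB97M-V/def2-TZVP//B3LYP-D3(BJ)/def2-SVP.

On those terms the calculation finds a barrier in electronic energy above the separated molecules at ωB97M-V/def2-TZVP//B3LYP-D3(BJ)/def2-SVP in the gas phase that comes to 19.4 kcal/mol. Electronic energy treats the nuclei as still, and zero-point energy is the first term to ask about. With that term the calculation reports a barrier in electronic energy with zero-point energy above the separated molecules at ωB97M-V/def2-TZVP//B3LYP-D3(BJ)/def2-SVP in the gas phase that comes to 20.5 kcal/mol. How large is the change at the geometry's own level? Going from electronic energy to electronic energy with zero-point energy at B3LYP-D3(BJ)/def2-SVP in the gas phase raises the barrier, counted from the separated molecules, by 1.1 kcal/mol.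

The enthalpy of activation is the difference in enthalpy between the saddle point and the starting molecules at a given temperature and constant pressure. The next figure is a barrier in enthalpy above the separated molecules at ωB97M-V/def2-TZVP//B3LYP-D3(BJ)/def2-SVP in the gas phase that comes to 20.0 kcal/mol. Going from electronic energy to enthalpy at B3LYP-D3(BJ)/def2-SVP in the gas phase moves the barrier, counted from the separated molecules, by 0.6 kcal/mol, which counts as about the same.

Does the picture survive the step to free energy? The computed answer is a barrier in free energy (harmonic, 1 atm) above the separated molecules at ωB97M-V/def2-TZVP//B3LYP-D3(BJ)/def2-SVP in the gas phase that comes to 34.4 kcal/mol. Going from electronic energy to free energy (harmonic, 1 atm) at B3LYP-D3(BJ)/def2-SVP in the gas phase raises the barrier, counted from the separated molecules, by 15.0 kcal/mol.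

How much hangs on the treatment of the low modes? Swapping that treatment brings a barrier in free energy (low modes after Grimme, 1 atm) above the separated molecules at ωB97M-V/def2-TZVP//B3LYP-D3(BJ)/def2-SVP in the gas phase that comes to 34.5 kcal/mol. Going from electronic energy to free energy (low modes after Grimme, 1 atm) at B3LYP-D3(BJ)/def2-SVP in the gas phase raises the barrier, counted from the separated molecules, by 15.1 kcal/mol.

And what of the standard state, which no structure reveals? Changing it brings a barrier in free energy (harmonic, 1 M) above the separated molecules at ωB97M-V/def2-TZVP//B3LYP-D3(BJ)/def2-SVP in the gas phase that comes to 32.5 kcal/mol. Going from electronic energy to free energy (harmonic, 1 M) at B3LYP-D3(BJ)/def2-SVP in the gas phase raises the barrier, counted from the separated molecules, by 13.1 kcal/mol.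

With both choices changed, the calculation reports a barrier in free energy (low modes after Grimme, 1 M) above the separated molecules at ωB97M-V/def2-TZVP//B3LYP-D3(BJ)/def2-SVP in the gas phase that comes to 32.6 kcal/mol. Going from electronic energy to free energy (low modes after Grimme, 1 M) at B3LYP-D3(BJ)/def2-SVP in the gas phase raises the barrier, counted from the separated molecules, by 13.2 kcal/mol.

Where does the step lead? The step shows a reaction energy in electronic energy between the minima at the two ends of the path at B3LYP-D3(BJ)/def2-SVP in the gas phase that comes to -40.4 kcal/mol. The path also has a reaction energy in electronic energy between the minima at the two ends of the path at ωB97M-V/def2-TZVP//B3LYP-D3(BJ)/def2-SVP in the gas phase that comes to -45.4 kcal/mol.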